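Question: which bonds of this substituted tetrazole are gone on the product side, and which atoms belong to which product molecule?

In the drawn reaction `CC(=O)OC[c:5]1[n:8][n:2][n:9](C)[n:3]1>>CC(=O)OC[C:5]#[N+:3][N-:9]C.[N:8]#[N:2]`, the ring carbon C5 bears a methylene group that links it to the oxygen of an acetate ester, and the ring nitrogen N9 bears a methyl group.

As drawn, from left to right, this step is a loss of dinitrogen from a 2-substituted tetrazole to a nitrile imine.

The reactant side holds a single uncharged molecule, built on a five-membered ring of one carbon and four nitrogens. Going round this ring, the atoms run C5, N8, N2, N9, N3. Two ring bonds break: C5-N8 and N9-N2. The drawing shows no new bond between atoms that were apart on the reactant side.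

The product side holds two molecules and no ring. One is dinitrogen, `[N:8]#[N:2]`, made up of N8 and N2, and N2-N8 is drawn there as a triple bond. The other is `C[N-:9][N+:3]#[C:5]COC(C)=O`, an open chain that holds C5, N3 and N9 in a row. In this chain C5-N3 is drawn as a triple bond. N3 carries a formal positive charge and N9 a formal negative charge, and the chain as a whole is neutral.

Throughout this class one molecule becomes two; both reaction energies are differences between the separate, relaxed molecules of the two sides, product side less reactant side; the level is B3LYP-D3(BJ)/def2-SVP in the gas phase, for geometries and harmonic frequencies too; free energies are for ideal gases at 298.15 K, each species at 1 atm. This step has an electronic reaction energy of 26.7 kcal/mol; in free energy it stands at 9.9 kcal/mol: a correction of -16.8 kcal/mol. -13.2 kcal/mol is the entropy term by itself: splitting one molecule into two trades vibration for translation and rotation; beside the entropy term stands -3.6 kcal/mol of zero-point energy and thermal enthalpy. Leaving the class aside and counting all 8,144 computed steps in which one molecule becomes two, none larger than 24 non-hydrogen atoms, -15.1 kcal/mol is the median correction, and from -17.1 kcal/mol to -13.3 kcal/mol lie four in five; for a step whose class is not counted, that gives: electronic reaction energy less 15.1 kcal/mol, margin 2.0 kcal/mol. That margin comes from the steps counted, most of which lose a small molecule, and does not hold for every class: many steps that split a molecule take off about 18 kcal/mol. In this class by itself 274 steps are counted: a median correction of -16.5 kcal/mol, with four in five from -17.2 kcal/mol to -15.7 kcal/mol; this step lies inside that range. The reaction energy in free energy of a further step of this class is estimated by its electronic reaction energy less 16.5 kcal/mol, the margin being 0.8 kcal/mol, as far as that range reaches from the median; both margins are on the correction between the two kinds of energy, neither on the level's own error. The coarser rule, worked on this step, gives 11.6 kcal/mol where the calculation has 9.9 kcal/mol: 1.7 kcal/mol apart, inside the coarser rule's margin of 2.0 kcal/mol. With the class's median instead, 26.7 kcal/mol less 16.5 kcal/mol makes 10.2 kcal/mol, 0.3 kcal/mol away from the computed 9.9 kcal/mol, inside the class's margin of 0.8 kcal/mol; here the class's rule comes nearer.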